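I start with what is drawn. One molecule is `NN[CH:7]=[O:5]`. Its carbonyl carbon C7 carries one hydrogen, the oxygen O5 and a nitrogen that bears a terminal amino group. The other molecule is `O=[CH:8][NH2:9]`. Its carbon C8 carries the hydrogen H8, its own carbonyl oxygen and the nitrogen N9. N9 carries H9 and one further hydrogen.

Now the products. I get `NN[CH2:7][OH:5]` and `O=[C:8]=[NH:9]`. Both moving hydrogens leave the same molecule and land on the other one. C8-H8 breaks. C7-H8 forms. N9-H9 breaks. O5-H9 forms. On paper, C7-O5 drops to a single bond. N9-C8 rises to a double bond. I trace the reacting atoms round: C8, H8, C7, O5, H9, N9. That closes a ring of six atoms at the transition state.

What would one expect from this alone? The forecaster reasoned that the ring lets both hydrogens move through a single transition state, so the path should run in one stage. It thought the passage of H9 from nitrogen to oxygen would be the cheap motion. It reasoned that this motion would prepare C7 to take up H8. The shift of H8 between two carbons was thought to be the costly motion, since a strong bond from carbon to hydrogen would have to break. So the forecaster expected O5-H9 to change before C8-H8. The forecaster assumed that the reaction would cost energy overall, so the transition state should sit late. It reasoned that a high intrinsic cost and that overall cost would combine in the barrier.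

Now I walk the path. Two conventions before any number. As a convention, energies are given in electronic energy at B3LYP-D3(BJ)/def2-SVP in the gas phase, unless something else is named, and a barrier is counted from the complex of the two partners. And the bond orders are of Wiberg's kind, in the IAO basis.

I begin at the reactant end of the stretch. I look at the two hydrogens and at where each one still sits. In the calculation, 3% into the stretch of the path in which the bonds change, the electronic energy at B3LYP-D3(BJ)/def2-SVP in the gas phase stands at 21.7 kcal/mol above the complex of the two partners; C7-H8 is 1.73 Å long (bond order 0.07), O5-H9 is 1.63 Å long (0.10), C8-H8 is 1.08 Å long (0.84), N9-H9 is 1.04 Å long (0.80).

Next I want the top of the profile. How high is it? The path's own summit gives a 50.6 kcal/mol barrier in electronic energy above the complex of the two partners at B3LYP-D3(BJ)/def2-SVP in the gas phase. A second level on the same geometry gives a 55.4 kcal/mol barrier in electronic energy above the complex of the two partners at ωB97M-V/def2-TZVP//B3LYP-D3(BJ)/def2-SVP in the gas phase. On the height: the blind forecast of 42.0 kcal/mol for the barrier in electronic energy above the complex of the two partners at B3LYP-D3(BJ)/def2-SVP in the gas phase lies 8.6 kcal/mol under the calculated value.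

Where does that summit lie on the stretch? Here the transition state comes at 41% of the stretch of the path in which the bonds change. The blind forecast that the transition state would be late does not hold: judged by how far the bond changes have come, the transition state is central.

I go on toward the product end. There I look at the same four bonds again, and at the energy beside them. Computed for that side, 74% into the stretch of the path in which the bonds change, the electronic energy at B3LYP-D3(BJ)/def2-SVP in the gas phase stands at 41.3 kcal/mol above the complex of the two partners; C7-H8 is 1.12 Å long (bond order 0.84), O5-H9 is 0.98 Å long (0.74), C8-H8 is 1.80 Å long (0.08), N9-H9 is 1.66 Å long (0.14).

Do the four bonds change as one event? As to the course of the path, the blind forecast that the path would run in one stage holds: along the path the bonds change in one stage.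

One question is left: which hydrogen moves when. For the bond from oxygen, O5-H9 reaches half of its change at 34% of the stretch of the path in which the bonds change. For the bond leaving C8, C8-H8 reaches half of its change at 40% of that stretch. Regarding the sequence, the blind forecast that O5-H9 would change before C8-H8 along the path has the numbers leaning in its favour: they put O5-H9 ahead, though not by enough on every measure for a firm call.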